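A: The forecaster saw the drawn structures, the bonds that change, the level and the medium. It saw no number of the calculation. The reaction as drawn is `CN(C)C(=O)[C@@H:4]([CH2:3][SiH2:1]C)[F:6]>>C[SiH2:1][F:6].CN(C)C(=O)[CH:4]=[CH2:3]`. The step drawn here, read from left to right, is a four-centre beta-elimination of a 2-substituted ethylsilane.

B: What can anyone read off that drawing?

A: C4 carries F6, the dimethylamide group and C3. C3 is bonded to Si1, and Si1 bears a methyl group. On the right, Si1-F6 forms, Si1-C3 and C4-F6 break, and C3-C4 rises to a double bond.

B: And how did the forecaster get from there to a transition state?

A: The forecaster pictured silicon and fluorine leaving in one cyclic event. It reasoned that the carbon-fluorine bond would have to stretch considerably before silicon came close enough to compensate. It judged that this stretching should fix the height of the barrier.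

B: What about the other breaking bond?

A: The forecaster expected the silicon-carbon bond to trail a little, with F6 already bridging. It concluded that both coordinates should be intermediate and that the transition state should be central.

B: Start with the silicon-carbon distance. How far does it go?

A: The optimised structures have Si1-C3 at 1.91 Å at the reactant end of the path, then Si1-C3 at 2.11 Å at the transition state. The forecast of 2.30 Å for Si1-C3 turned out 0.19 Å too long.

B: And the carbon-fluorine distance?

A: Next comes C4-F6 at 1.41 Å at the reactant end of the path, then C4-F6 at 1.91 Å at the transition state. The forecast of 1.95 Å for C4-F6 turned out 0.04 Å too long, which counts as a hit.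

B: Where is the forming bond at that moment?

A: The new contact shows Si1-F6 at 1.95 Å, and the path ends with Si1-F6 at 1.65 Å at the product end of the path.

B: Can we go beyond distances and look at the electrons?

A: Yes, and the convention comes here: charges are IAO charges and bond orders are Wiberg bond orders in the IAO basis, at B3LYP-D3(BJ)/def2-SVP. The fluorine has -0.33 e on F6 at the reactant end of the path, then -0.52 e on F6 at the transition state. The silicon has 0.80 e on Si1 at the reactant end of the path, then 0.94 e on Si1 at the transition state. The new double bond stands with a bond order of 1.37 for C3-C4.

B: How far has each of the three bonds come?

A: C4-F6 has covered 65% of the way to its product bond order; Si1-F6 has covered 45% of the way to its product bond order, and Si1-C3 has covered 42% of the way to its product bond order. On average the three forming and breaking bonds stand at 50% of their change in bond order. The same structure carries a synchronicity of 0.86 at the transition state. Along the path the bonds change in one stage. The blind forecast that the transition state would be central holds: this is a central transition state.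

B: That leaves the energy. What is the setting, and what does the overall balance look like?

A: The setting, unless another is named: electronic energy, ωB97M-V/def2-TZVP//B3LYP-D3(BJ)/def2-SVP, the gas phase, with a barrier measured from the reactant at its lowest located minimum. The overall balance comes to a reaction energy of -14.9 kcal/mol at ωB97M-V/def2-TZVP//B3LYP-D3(BJ)/def2-SVP in the gas phase, in electronic energy, between the separate, relaxed molecules of the two sides.

B: And how high is the climb?

A: With the saddle point and the minima on both sides kept as optimised at B3LYP-D3(BJ)/def2-SVP, the barrier in electronic energy above the reactant at its lowest located minimum in the gas phase comes to 33.9 kcal/mol at B3LYP-D3(BJ)/def2-SVP, 31.9 kcal/mol at B3LYP-D3(BJ)/def2-TZVP, 38.9 kcal/mol at M06-2X/6-311+G(d,p), 36.4 kcal/mol at ωB97X-D/def2-TZVP and 33.4 kcal/mol at ωB97M-V/def2-TZVP. The blind forecast of 32.0 kcal/mol for the barrier in electronic energy above the reactant at its lowest located minimum at ωB97M-V/def2-TZVP//B3LYP-D3(BJ)/def2-SVP in the gas phase turned out 1.4 kcal/mol too low, which counts as a hit.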